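Let us begin with what the structures show on the board. The dipole in both reactions is `[O-:2][N+:7]#[C:6]Cl`: chlorine sits on C6, and C6 is joined to N7, which carries O2. The acetyl member takes the alkene `CC(=O)[C:8]1=[CH:1]CCCC1`, and the acetoxy member takes `CC(=O)O[C:8]1=[CH:1]CCCC1`. Each alkene is a six-membered carbon ring with its double bond between C1 and C8. C1 carries a hydrogen. C8 carries the group we vary: an acetyl group in one member, an acetoxy group bound through its oxygen in the other. Two bonds form, C6-C1 and O2-C8, while C1-C8 drops to a single bond and C6-N7 drops from a triple to a double bond. C8 gains a bond to O2, so the change sits directly on a reacting atom. At the transition state the reacting atoms form a ring of five atoms.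

What would one expect from these drawings alone? The forecaster reasoned that the chlorine on C6 should make the dipole electrophilic. It expected the oxygen of the acetoxy group to push electron density onto C1 and to suit such a dipole. The forecaster argued that C1 would be the electron-poor end in the acetyl member. That member was expected to have a weaker, more synchronous and costlier interaction. It reasoned that pyramidalizing C8 would give up part of the conjugation of the acetyl group. The acetoxy group was expected to give up little. The forecaster concluded that the acetoxy member should have the lower barrier and guessed a size for the gap.

Now the energies, with their terms fixed: barriers are counted from the separated molecules; unless something else is named they are given in electronic energy, in the gas phase, at ωB97M-V/def2-TZVP//B3LYP-D3(BJ)/def2-SVP. On the direction of the effect: the blind forecast that the acetoxy member would have the lower barrier does not hold: the barrier in electronic energy above the separated molecules at ωB97M-V/def2-TZVP//B3LYP-D3(BJ)/def2-SVP in the gas phase for the acetyl member, 8.2 kcal/mol, is lower than that for the acetoxy member, 10.1 kcal/mol. The blind forecast of 3.0 kcal/mol for the gap by which the acetoxy member would lie below the other, both barriers taken in electronic energy above the separated molecules at ωB97M-V/def2-TZVP//B3LYP-D3(BJ)/def2-SVP in the gas phase, came out 4.9 kcal/mol too large. Read from one member to the other, the barrier in electronic energy above the separated molecules at ωB97M-V/def2-TZVP//B3LYP-D3(BJ)/def2-SVP in the gas phase of the acetyl member lies 1.9 kcal/mol below that of the acetoxy member. From the geometry's own calculation comes a second reading of the pair: the barrier in electronic energy above the separated molecules at B3LYP-D3(BJ)/def2-SVP in the gas phase for the acetoxy member, 3.5 kcal/mol, and that for the acetyl member, 2.6 kcal/mol, are about the same. Where does each step end? The reaction energy in electronic energy between the separate, relaxed molecules of the two sides at ωB97M-V/def2-TZVP//B3LYP-D3(BJ)/def2-SVP in the gas phase for the acetyl member, -60.2 kcal/mol, is higher than that for the acetoxy member, -65.5 kcal/mol.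

Now we draw the two transition states side by side, and bond orders are Wiberg bond orders in the IAO basis and charges are IAO charges, at B3LYP-D3(BJ)/def2-SVP. On the position along the path, the transition state is early in both members. The two members are about the same in the mean share of their change in bond order that the two forming bonds have made, the charge on C6 and the synchronicity, all at the transition state.

The varied group stands on C8. The next bond to ask about is O2-C8. At its carbon end, the charge on C8 at the transition state of the acetoxy member, 0.21 e, is more positive than that at the transition state of the acetyl member, -0.03 e. At its oxygen end, the charge on O2 at the transition state of the acetoxy member, -0.36 e, is more negative than that at the transition state of the acetyl member, -0.32 e. We cross to the other forming bond, C6-C1. At its alkene end, the charge on C1 at the transition state of the acetyl member, -0.12 e, is more positive than that at the transition state of the acetoxy member, -0.19 e.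

How does the charge on C1 at the transition state go with the barrier in this pair?

In this pair the lower barrier in electronic energy above the separated molecules at ωB97M-V/def2-TZVP//B3LYP-D3(BJ)/def2-SVP in the gas phase goes with the less negative charge on C1 at the transition state.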